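How high is the barrier when a hydride on cobalt moves to a bound alkene? The start is a cobalt hydride that holds a terminal alkene side-on, and the end is a cobalt alkyl: `[CoH:5]<-1(<-[CH2:4]=[CH:2]1CCSc1ncnc2n(Cc3cccnc3)ncc12)(<-[C-]#[O+])(<-[C-]#[O+])<-[P:1](C)(C)C>>[Co:5](<-[C-]#[O+])(<-[C-]#[O+])([C@@H:2](CCSc1ncnc2n(Cc3cccnc3)ncc12)[CH3:4])<-[P:1](C)(C)C`. The step is an insertion of an alkene into a cobalt-hydrogen bond that gives the branched alkyl. The alkene carbon C2 carries a thioether chain that ends in a fused pyrazolopyrimidine, and this ring system bears a pyridinylmethyl group on a ring nitrogen. In the starting complex Co5 holds trimethylphosphine and two carbon monoxide ligands, beside H5 and the alkene. C4-H5 forms, and Co5-H5 and Co5-C4 pass into an agostic contact. In the end structure C2 is bonded to Co5 as a secondary alkyl carbon, and C4 is a methyl carbon that carries the former H5. Behind energies and structures stands a neural network potential, OrbMol v2; OrbMol v2 imitates ωB97M-V/def2-TZVPD, and a small network trained at that level on like steps corrected geometries and energies alike. All three points were treated as singlets.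

The forecaster had the drawing, the kind of step, the method and a note on the starting form, and no number. The forecaster placed H5 and P1 on a common axis through Co5, with the alkene and the carbonyl ligands around the waist, and reasoned that the alkene had to turn before H5 could reach C4. It judged that the waist was the better site for an acceptor alkene, that turning gave up some donation from the metal, and that this cost supplied much of the barrier. It reasoned that the transfer itself was easy, as the spherical orbital of hydrogen can bond in several directions at once. It also expected the strongly donating phosphine to make the hydride richer in electrons and more labile, and to strengthen the hold of the enriched metal on the alkene a little. It expected mild crowding beside the phosphine as C2 stayed bound and became a secondary alkyl. The forecaster judged that the new C4-H5 bond stayed near the metal as an agostic contact, and that this contact and the exchange of bonds made the step mildly downhill, with the weaker metal-carbon bond of a secondary alkyl limiting the gain. It expected the saddle point to resemble a tight agostic structure, with Co5-H5 stretched only a little and C4-H5 still long.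

Gas-phase electronic energy is meant, counted from the first minimum. The path passes through a saddle point 9.4 kcal/mol above the start. The path began from a single initial conformer. For the barrier the forecast stood at 10.0 kcal/mol, 0.6 kcal/mol too high. The step ends 1.6 kcal/mol above its start. For the end minus the start the forecast was -4.0 kcal/mol, 5.6 kcal/mol too low. The lengths of the moving hydrogen come next. At the saddle point C4-H5 is 1.64 Å, at the end 1.17 Å. The guess for C4-H5 at the transition state, 1.62 Å, was 0.02 Å too short. Co5-H5 goes from 1.46 Å at the start to 1.49 Å at the saddle point and to 1.72 Å at the end. The guess of 1.52 Å for Co5-H5 at the saddle point ended up 0.03 Å too long. At the saddle point Co5-C4 stands at 2.09 Å; it is 2.05 Å at the start and 2.18 Å at the end, and Co5-C2 is 2.06 Å at the saddle and 1.96 Å at the end. At the start C2-C4 is 1.40 Å, at the transition state 1.41 Å, at the end 1.50 Å. The angle Co5-H5-C4 measures 84° at the saddle point, and the angle C2-Co5-H5 is 87° at the saddle point. At the start the alkene lies across the line from Co5 to H5, and at the transition state it is still partly turned. On Co5, P1 starts opposite H5, and at the end it stands beside H5. At the end H5 and C4 are held by Co5 in an agostic contact that is not drawn. Zero-point energy is missing from the electronic energies, while a hydrogen moves in this step. Forms with the ligands rearranged were not computed, and no other reactive group of the molecule was examined. The calculation did not choose which carbon ends on cobalt; the drawing set it.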